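The reaction reads `COC(=O)C[N+:6](=[CH2:5])[O-:9].C[CH:4]=[CH2:1]>>COC(=O)C[N:6]1[CH2:5][C@@H:4](C)[CH2:1][O:9]1`. On the left, C5 is a methylene end with two hydrogens, double-bonded to N6. N6 bears a formal positive charge, and O9, singly bonded to it, bears a formal negative charge. The third neighbour of N6 is a methylene link to the methyl ester group, which carries no label in the drawing. On the alkene, C4 carries the methyl group and one hydrogen, while C1 is a methylene end with two hydrogens, so the two alkene carbons differ in what they bear. The step drawn here, read from left to right, is a 1,3-dipolar cycloaddition of a nitrone to an alkene.

Two bonds form: C5-C4 joins the carbon of the dipole to the methyl-bearing alkene carbon, and O9-C1 joins the oxygen to the methylene end of the alkene. Each of C5, C4, C1 and O9 thus takes part in one new bond, and N6 keeps its three neighbours. C5-N6 drops to a single bond, and C4-C1 drops to a single bond. The drawn product `COC(=O)C[N:6]1[CH2:5][C@@H:4](C)[CH2:1][O:9]1` therefore holds a ring of five atoms in the sequence N6, C5, C4, C1, O9, with O9 bonded back to N6. Both formal charges are gone in that drawing. The methyl group on C4 and the methylene link on N6 are the two substituents on the ring, and C4 lies between C5 and C1. The transition state on this path is endo, with methyl as the reference group.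

Unless the sentence names something else, read every energy as electronic energy at B3LYP-D3(BJ)/def2-SVP in the gas phase and every barrier as measured from the complex of the two partners. By bond order is meant the Wiberg bond order in the IAO basis, by charge the IAO charge. On the climb, the atoms to look at are C5, C4, O9 and C1. 25% into the stretch of the path in which the bonds change, the electronic energy at B3LYP-D3(BJ)/def2-SVP in the gas phase stands at 11.0 kcal/mol above the complex of the two partners; C5-C4 is 2.47 Å long (bond order 0.13), O9-C1 is 2.40 Å long (0.13).

Where on the path does the transition state lie? The transition state comes at 49% of the stretch of the path in which the bonds change. Judged by how far the bond changes have come at the transition state, 38% on average (under 40% early, over 60% late), the transition state is early; the per cent of the stretch says where it lies on the way, which is another measure. The path runs in one stage.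

How high is the barrier? The calculation gives a barrier of 15.9 kcal/mol at B3LYP-D3(BJ)/def2-SVP in the gas phase, in electronic energy, above the complex of the two partners. Beside it stands a barrier of 19.1 kcal/mol at ωB97M-V/def2-TZVP//B3LYP-D3(BJ)/def2-SVP in the gas phase, in electronic energy, above the complex of the two partners.

Beyond the saddle point, the labels to read again are C5-C4 and O9-C1. 96% into the stretch of the path in which the bonds change, the electronic energy at B3LYP-D3(BJ)/def2-SVP in the gas phase stands at 14.8 kcal/mol below the complex of the two partners; C5-C4 is 1.60 Å long (bond order 0.94), O9-C1 is 1.63 Å long (0.86). The path goes on beyond the point at 96% of that stretch: the energy there is still 9.3 kcal/mol above the minimum at the product end of the path. The step has a reaction energy of -24.1 kcal/mol at B3LYP-D3(BJ)/def2-SVP in the gas phase, in electronic energy, between the minima at the two ends of the path.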